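`OC[C:1]12C[CH:4]1[C:3](O)=[N:5]2`

Student: If a paper quotes a barrier for this ring opening, how far does that number depend on the level it was obtained at?

Tutor: Start with the ring of atoms in which the bonds change. At the saddle point the reacting atoms C1, C4, C3 and N5 form a ring, and the bond that gives way is C1-C4, which also lies in a ring of three atoms that runs through a spectator methylene carbon. Now read the reactant `OC[C:1]12C[CH:4]1[C:3](O)=[N:5]2`. C1 carries the hydroxymethyl group and is bonded to a methylene carbon, to C4 and to N5. C4 is bonded to the same methylene carbon and to C3, which bears a hydroxyl group and is drawn with a double bond to N5. In the product `OC[C:1]1=[N:5][C:3](O)=[CH:4]C1` a single ring remains. The whole step is `OC[C:1]12C[CH:4]1[C:3](O)=[N:5]2>>OC[C:1]1=[N:5][C:3](O)=[CH:4]C1`. C1-C4 breaks. C3-C4 rises to a double bond, C3-N5 drops to a single bond, and C1-N5 rises to a double bond. No bond forms, and the methylene carbon keeps both of its ring neighbours.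

That much comes from the drawings. How high is the climb to the saddle point? How much energy does the step set free? And what happens to both numbers when the level is changed while the structures stay as they were optimised? One convention before any number: energies are given in electronic energy at B3LYP-D3(BJ)/def2-SVP in the gas phase, unless something else is named, and a barrier is counted from the minimum at the reactant end of the path. The saddle point and the minima on both sides were optimised at this level, and every other level is a single point on those structures.

For the geometry's own level the calculation finds a barrier in electronic energy above the minimum at the reactant end of the path at B3LYP-D3(BJ)/def2-SVP in the gas phase that comes to 20.2 kcal/mol. Beside it stands a -40.6 kcal/mol reaction energy in electronic energy between the minima at the two ends of the path at B3LYP-D3(BJ)/def2-SVP in the gas phase.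

Next take the level whose name differs only by the missing dispersion term. It yields a barrier in electronic energy above the minimum at the reactant end of the path at B3LYP/def2-SVP//B3LYP-D3(BJ)/def2-SVP in the gas phase that comes to 20.4 kcal/mol. As for the shift, in electronic energy in the gas phase, the change from B3LYP-D3(BJ)/def2-SVP to B3LYP/def2-SVP//B3LYP-D3(BJ)/def2-SVP moves the barrier, counted from the minimum at the reactant end of the path, by 0.2 kcal/mol, which counts as about the same. The computed energy of the step is a -40.2 kcal/mol reaction energy in electronic energy between the minima at the two ends of the path at B3LYP/def2-SVP//B3LYP-D3(BJ)/def2-SVP in the gas phase.

Then comes the third level, with another name throughout. Here the step has a barrier in electronic energy above the minimum at the reactant end of the path at ωB97M-V/def2-TZVP//B3LYP-D3(BJ)/def2-SVP in the gas phase that comes to 22.3 kcal/mol, and the two ends of the path are separated by a -37.0 kcal/mol reaction energy in electronic energy between the minima at the two ends of the path at ωB97M-V/def2-TZVP//B3LYP-D3(BJ)/def2-SVP in the gas phase. Against the starting level, in electronic energy in the gas phase, the change from B3LYP-D3(BJ)/def2-SVP to ωB97M-V/def2-TZVP//B3LYP-D3(BJ)/def2-SVP raises the barrier, counted from the minimum at the reactant end of the path, by 2.2 kcal/mol.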